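I start with what is drawn. The first partner is `c1ccc([N+:3](=[CH2:1])[O-:2])cc1`. N3 carries a phenyl ring, a positive formal charge and a double bond to the methylene carbon C1. O2 sits on N3 with a negative formal charge. The second partner is `C[C:5]#[CH:6]`. C5 bears a methyl group. C6 bears only a hydrogen.

Now the product, `C[C:5]1=[CH:6][CH2:1][N:3](c2ccccc2)[O:2]1`. It holds a ring of five atoms as drawn. I read off the changes. C1-C6 forms. O2-C5 forms. That makes two new bonds. C1-N3 drops to a single bond. The triple bond of the alkyne is drawn as a double bond in the product. The methyl group ends up on the carbon next to the ring oxygen. At the saddle point the reacting atoms form a ring of five atoms.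

Now I need energies, and a convention comes with them: the level is B3LYP-D3(BJ)/def2-SVP in the gas phase and the energies are given in electronic energy, unless something else is named; a barrier is counted from the separated molecules. This is also the level at which the saddle point and the minima on both sides were optimised. The other levels are single points on those structures.

What is open? How high is the barrier at each level? What does leaving the level of the geometries do to it?

I take the shifts level by level. To begin, in electronic energy in the gas phase, the change from B3LYP-D3(BJ)/def2-SVP to M06-2X/6-311+G(d,p)//B3LYP-D3(BJ)/def2-SVP raises the barrier, counted from the separated molecules, by 4.6 kcal/mol. Next, in electronic energy in the gas phase, the change from B3LYP-D3(BJ)/def2-SVP to ωB97M-V/def2-TZVP//B3LYP-D3(BJ)/def2-SVP raises the barrier, counted from the separated molecules, by 5.0 kcal/mol. Then, in electronic energy in the gas phase, the change from B3LYP-D3(BJ)/def2-SVP to ωB97X-D/6-311+G(d,p)//B3LYP-D3(BJ)/def2-SVP raises the barrier, counted from the separated molecules, by 5.7 kcal/mol.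

Now the barriers themselves, in the same order of levels. The starting value is a barrier of 5.3 kcal/mol in electronic energy above the separated molecules at B3LYP-D3(BJ)/def2-SVP in the gas phase. The calculation then gives a barrier of 9.9 kcal/mol in electronic energy above the separated molecules at M06-2X/6-311+G(d,p)//B3LYP-D3(BJ)/def2-SVP in the gas phase. Next comes a barrier of 10.3 kcal/mol in electronic energy above the separated molecules at ωB97M-V/def2-TZVP//B3LYP-D3(BJ)/def2-SVP in the gas phase. The list of barriers closes with a barrier of 11.0 kcal/mol in electronic energy above the separated molecules at ωB97X-D/6-311+G(d,p)//B3LYP-D3(BJ)/def2-SVP in the gas phase.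

How does the product side stand against the two separate partners? The level of the geometries yields a reaction energy in electronic energy between the separate, relaxed molecules of the two sides at B3LYP-D3(BJ)/def2-SVP in the gas phase that comes to -55.5 kcal/mol. I then find a reaction energy in electronic energy between the separate, relaxed molecules of the two sides at M06-2X/6-311+G(d,p)//B3LYP-D3(BJ)/def2-SVP in the gas phase that comes to -53.3 kcal/mol. After it stands a reaction energy in electronic energy between the separate, relaxed molecules of the two sides at ωB97M-V/def2-TZVP//B3LYP-D3(BJ)/def2-SVP in the gas phase that comes to -54.5 kcal/mol. The remaining single point has a reaction energy in electronic energy between the separate, relaxed molecules of the two sides at ωB97X-D/6-311+G(d,p)//B3LYP-D3(BJ)/def2-SVP in the gas phase that comes to -53.1 kcal/mol.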